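Drawn as `C[CH:4]=[N+:5]=[N-:6].c1coc(C[C:7]#[CH:1])n1>>C[C@@H:4]1[N:5]=[N:6][CH:1]=[C:7]1Cc1ncco1`, the step requires two new bonds, C4-C7 and N6-C1. No drawn bond is lost outright: C4-N5 drops to a single bond, and C7-C1, triple on the left, is double on the right. As drawn, from left to right, this step is a 1,3-dipolar cycloaddition of a diazo compound to an alkyne.

The left side holds two molecules. One is diazoethane, `C[CH:4]=[N+:5]=[N-:6]`, whose C4 carries a methyl group and a hydrogen, with a formal positive charge on N5 and a formal negative charge on N6. The other is `[CH:1]#[C:7]Cc1ncco1`, an oxazole ring bearing a methylene group at the carbon between its oxygen and its nitrogen. That methylene group is attached to C7, the internal carbon of the alkyne, and C1 is the terminal carbon, carrying a hydrogen. The right side holds one molecule, `C[C@@H:4]1[N:5]=[N:6][CH:1]=[C:7]1Cc1ncco1`, whose new five-membered ring contains three carbons and two adjacent nitrogens. In it, N5 and N6 carry no formal charge, and C4 is a stereocentre, drawn with one configuration, joined to N5 and C7 as well as to its methyl group and hydrogen. The oxazole ring hangs from C7 through the methylene group.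

Electronic energies in the gas phase are used throughout; the two levels differ in how the energy is computed, not in the structures: the geometries are those of B3LYP-D3(BJ)/def2-SVP; by reaction energy is meant the difference between the separate, relaxed molecules of the two sides. This step's reaction energy reads -55.5 kcal/mol at M06-2X/def2-TZVP and -60.4 kcal/mol at ωB97M-V/def2-TZVP, a shift of -4.9 kcal/mol. In this class, with 479 steps counted, the same change of level shifts the reaction energy by -5.3 kcal/mol in the median, by -6.2 kcal/mol to -4.4 kcal/mol in eight of ten; this step is among those counted and lies inside that span. With a further step of this class in hand, the reaction energy at ωB97M-V/def2-TZVP is estimated as the one at M06-2X/def2-TZVP less 5.3 kcal/mol, allowing 0.9 kcal/mol, that span's farthest reach from its median; the margin is on the shift between the two levels alone, not on how accurate either level is. Worked on this step, -55.5 kcal/mol less 5.3 kcal/mol makes -60.8 kcal/mol; at ωB97M-V/def2-TZVP the calculation gives -60.4 kcal/mol; the two values lie 0.4 kcal/mol apart, inside the margin.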